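What barrier and what reaction energy does this step have at each of six levels of theory, and how far does each level shift the barrier from the value at the level of the geometry?

In the reaction `N#Cc1ccc([C@@:7]2(C(F)(F)F)[CH2:1][C:5](=O)[O:9]2)cc1>>N#Cc1ccc([C:7](C(F)(F)F)=[O:9])cc1.O=[C:5]=[CH2:1]`, C7 carries the trifluoromethyl group and a benzene ring with a cyano group para to it. C7 is also bonded to the methylene carbon C1 and to the ring oxygen O9. C5 is the carbonyl carbon, bonded to C1 and O9, so a four-membered ring runs through C7, C1, C5 and O9. The drawing shows two bonds breaking, C1-C7 and O9-C5. C1-C5 rises to a double bond in the right-hand ketene, and C7-O9 rises to a double bond in the other product. The step drawn here, read from left to right, is a [2+2] cycloreversion of a beta-lactone to a ketene and a carbonyl compound.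

The saddle point and the minima on both sides were optimised at B3LYP-D3(BJ)/def2-SVP, and every other level here is a single point on those structures. How high is the saddle point at the level of the optimisation, and what do the other levels give?

The level is B3LYP-D3(BJ)/def2-SVP in the gas phase and the energies are given in electronic energy, unless something else is named; a barrier is counted from the reactant at its lowest located minimum. The calculation gives a barrier in electronic energy above the reactant at its lowest located minimum at B3LYP-D3(BJ)/def2-SVP in the gas phase that comes to 52.9 kcal/mol. Between the two sides of the step lies a reaction energy of 31.4 kcal/mol in electronic energy between the separate, relaxed molecules of the two sides at B3LYP-D3(BJ)/def2-SVP in the gas phase.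

The first single point takes away the dispersion term. This yields a barrier in electronic energy above the reactant at its lowest located minimum at B3LYP/def2-SVP//B3LYP-D3(BJ)/def2-SVP in the gas phase that comes to 53.9 kcal/mol. The two sides are then separated by a reaction energy of 25.9 kcal/mol in electronic energy between the separate, relaxed molecules of the two sides at B3LYP/def2-SVP//B3LYP-D3(BJ)/def2-SVP in the gas phase. What does that term do to the barrier? At B3LYP-D3(BJ)/def2-SVP, in electronic energy, the D3(BJ) dispersion term moves the barrier, counted from the reactant at its lowest located minimum, by 1.0 kcal/mol, which counts as about the same.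

The next single point restores the dispersion term and changes the basis set. The computed climb is now a barrier in electronic energy above the reactant at its lowest located minimum at B3LYP-D3(BJ)/def2-TZVP//B3LYP-D3(BJ)/def2-SVP in the gas phase that comes to 50.1 kcal/mol. For the two sides there is a reaction energy of 24.5 kcal/mol in electronic energy between the separate, relaxed molecules of the two sides at B3LYP-D3(BJ)/def2-TZVP//B3LYP-D3(BJ)/def2-SVP in the gas phase. In electronic energy in the gas phase, the change from B3LYP-D3(BJ)/def2-SVP to B3LYP-D3(BJ)/def2-TZVP//B3LYP-D3(BJ)/def2-SVP lowers the barrier, counted from the reactant at its lowest located minimum, by 2.8 kcal/mol.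

Then functional and basis set both change. This single point has a barrier in electronic energy above the reactant at its lowest located minimum at M06-2X/6-311+G(d,p)//B3LYP-D3(BJ)/def2-SVP in the gas phase that comes to 57.4 kcal/mol. Its value for the two sides is a reaction energy of 31.6 kcal/mol in electronic energy between the separate, relaxed molecules of the two sides at M06-2X/6-311+G(d,p)//B3LYP-D3(BJ)/def2-SVP in the gas phase. In electronic energy in the gas phase, the change from B3LYP-D3(BJ)/def2-SVP to M06-2X/6-311+G(d,p)//B3LYP-D3(BJ)/def2-SVP raises the barrier, counted from the reactant at its lowest located minimum, by 4.5 kcal/mol.

Two further functionals remain, both with the basis set of the optimisation. The first yields a barrier in electronic energy above the reactant at its lowest located minimum at PBE0-D3(BJ)/def2-SVP//B3LYP-D3(BJ)/def2-SVP in the gas phase that comes to 59.1 kcal/mol. It places the two sides apart by a reaction energy of 39.9 kcal/mol in electronic energy between the separate, relaxed molecules of the two sides at PBE0-D3(BJ)/def2-SVP//B3LYP-D3(BJ)/def2-SVP in the gas phase. In electronic energy in the gas phase, the change from B3LYP-D3(BJ)/def2-SVP to PBE0-D3(BJ)/def2-SVP//B3LYP-D3(BJ)/def2-SVP raises the barrier, counted from the reactant at its lowest located minimum, by 6.2 kcal/mol.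

The last of the six has a barrier in electronic energy above the reactant at its lowest located minimum at ωB97X-D/def2-SVP//B3LYP-D3(BJ)/def2-SVP in the gas phase that comes to 62.2 kcal/mol. Its two sides stand apart by a reaction energy of 37.6 kcal/mol in electronic energy between the separate, relaxed molecules of the two sides at ωB97X-D/def2-SVP//B3LYP-D3(BJ)/def2-SVP in the gas phase. In electronic energy in the gas phase, the change from B3LYP-D3(BJ)/def2-SVP to ωB97X-D/def2-SVP//B3LYP-D3(BJ)/def2-SVP raises the barrier, counted from the reactant at its lowest located minimum, by 9.3 kcal/mol.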